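`[O:5]=[C:6]=[CH2:7].C[CH:9]([NH2:3])[NH2:8]`

Let us put the bonds on the board. Two have to be made: C7-H8 forms and C6-N3 forms. Two have to go: H8-N8 breaks and N3-C9 breaks. The partners are `[O:5]=[C:6]=[CH2:7]` and `C[CH:9]([NH2:3])[NH2:8]`, and what comes out is `[H]/[N:8]=[CH:9]\C` beside `[CH3:7][C:6](=[O:5])[NH2:3]`.

We read the connectivity off the drawing. In the diamine, C9 carries both nitrogens, N3 and N8, and N8 holds H8. In the other partner, C6 is the middle carbon, with O5 on one side and the methylene end C7 on the other. If we walk round the reacting atoms, C6, N3, C9, N8, H8, C7 and back to C6, we count a ring of six atoms. So an amino group moves from C9 to C6, and a hydrogen moves from N8 to C7. In the drawn products C9-N8 rises to a double bond and C7-C6 drops to a single bond.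

That leaves us with questions. Do the four bonds change at once, or one after another? Where on the path does the transition state lie? How high is it?

We need conventions for what comes next. For the energies, unless something else is named, an energy here is an electronic energy at B3LYP-D3(BJ)/def2-SVP in the gas phase, and a barrier is counted from the complex of the two partners. For the bonds, bond orders are Wiberg bond orders in the IAO basis and charges are IAO charges.

Now we walk from the reactant end. The place to look in the middle of the path is the nitrogen N3, which sits between its old carbon and its new one, and then the hydrogen H8 between N8 and C7. The calculation gives us this view of the ring: at 49% of the stretch of the path in which the bonds change the electronic energy at B3LYP-D3(BJ)/def2-SVP in the gas phase is 6.7 kcal/mol above the complex of the two partners, with C7-H8 at 2.20 Å (bond order 0.05), C6-N3 at 1.61 Å (0.72), H8-N8 at 1.03 Å (0.85), N3-C9 at 1.63 Å (0.80).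

We keep our eyes on the same four distances and move on toward the top of the profile. What has become of the amino group there, and where is the hydrogen? According to the calculation, at 75% of that stretch the energy is 15.9 kcal/mol, with C7-H8 at 1.77 Å (bond order 0.20), C6-N3 at 1.47 Å (0.95), H8-N8 at 1.12 Å (0.68), N3-C9 at 2.14 Å (0.32).

Where does the saddle point itself sit? The calculation tells us that the transition state comes at 74% of the stretch of the path in which the bonds change.

Now the question of sequence, pair by pair. We begin with the two bonds at N3, where along the path N3-C9 lags behind C6-N3. Then we set the amino transfer against the hydrogen transfer, and along the path H8-N8 lags behind N3-C9. For the two bonds at the hydrogen itself, along the path H8-N8 and C7-H8 change together. As for the overall form of the profile, the path runs in two stages through a single transition state, with no minimum between them.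

The height remains. For the path we have just walked, the calculation gives a barrier of 15.9 kcal/mol in electronic energy above the complex of the two partners at B3LYP-D3(BJ)/def2-SVP in the gas phase. With the energy taken again on the same geometries, it gives a barrier of 23.3 kcal/mol in electronic energy above the complex of the two partners at ωB97M-V/def2-TZVP//B3LYP-D3(BJ)/def2-SVP in the gas phase.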